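How far along its path does the saddle point of this ring-forming step lie, and does it stand with the other steps of its kind?

Let us start with the groups at the reacting atoms, as drawn. In `Cl[C:2]#[N+:6][N-:9]c1ccccc1` a chlorine atom sits on C2 and a phenyl group sits on N9. Between these two atoms stands N6, joined to C2 by a triple bond and to N9 by a single bond. N6 carries a formal positive charge and N9 a formal negative charge. In the partner, `CS[C:3]#[C:8]C`, C3 and C8 are the two carbons of a triple bond. C3 bears a methylthio group, attached through its sulfur, and C8 bears a methyl group. The product is `CS[c:3]1[c:2](Cl)[n:6][n:9](-c2ccccc2)[c:8]1C`.

As drawn, from left to right, this step is a 1,3-dipolar cycloaddition of a nitrile imine to an alkyne.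

Now read the change from the drawings. Two bonds form: C2-C3 is one new bond and N9-C8 is the other. Each of them joins an end of the chain C2, N6, N9 to one carbon of the alkyne. The carbon with the chlorine meets the carbon with the methylthio group, and the nitrogen with the phenyl group meets the carbon with the methyl group. No bond is drawn as breaking, and every atom of both reactants stands in the product.

The product holds a five-membered ring of three carbons and two nitrogens, in the sequence C3, C2, N6, N9, C8. Each group stays on its atom, so the ring carries chlorine on C2, the methylthio group on C3, the methyl group on C8 and the phenyl group on N9. N6 bears no group. Neighbouring ring atoms now hold chlorine and methylthio, methylthio and methyl, and methyl and phenyl. The formal charges of the reactant are gone from the drawing of the product. C2-N6 and C3-C8, each drawn as a triple bond in its reactant, are drawn as ring bonds in the product.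

At the saddle point the reacting atoms C2, C3, C8, N9 and N6 form a ring of five atoms. How far have the two forming bonds come at that point?

How far a bond has come means the share that it has made of its change in Wiberg bond order between the path's two ends; energies are electronic, at B3LYP-D3(BJ)/def2-SVP, in the gas phase, counted from the complex of the two partners. The barrier comes to 8.9 kcal/mol, the reaction energy to -104.0 kcal/mol. The saddle point in numbers: C2-C3 2.37 Å (bond order 0.19) and N9-C8 2.56 Å (bond order 0.14). At the saddle point the two forming bonds have come 13% of their way on the mean; its class, 163 steps computed alike, has a median of 15%, with eight of ten from 13% to 16%: this step lies at the lower edge of that span, within a point of its end. Cut in two at their median reaction energy, -107.9 kcal/mol, these steps part so: the more downhill half has its saddle points at a median of 14%, the other half at 16%: 2 points apart, the more downhill half the less far along, but step by step the tie is weak (a correlation of +0.41 between reaction energy and progress; under +0.50): in this class the two halves do not part clearly; this step is of the less downhill half. Its class beside two others computed alike, in the order of their median reaction energies; each gives that median and the median of how far the bonds have come at the saddle points: this step's class, 163 steps: -107.9 kcal/mol, 15%; a 1,3-dipolar cycloaddition of a nitrile sulfide to a carbonyl group, 66 steps: -23.5 kcal/mol, 32%; a loss of dihydrogen from a five-membered ring (a 1,4-elimination across the ring), 189 steps: +10.5 kcal/mol, 47%. A next step of this step's class has 2 points to allow for around the class's median: eight of ten or more of its steps keep within that. At the more reliable ωB97M-V/def2-TZVP the median reaction energy for the 1,3-dipolar cycloaddition of a nitrile sulfide to a carbonyl group would be about -36 kcal/mol in place of -23.5 kcal/mol.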